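In `CC(C)C[C@H:8]1[CH2:6][C@@H:4]2[CH:5]=[CH:10][C@H:7]1[CH:1]=[CH:2]2>>CC(C)C[CH:8]=[CH2:6].[cH:4]1[cH:5][cH:10][cH:7][cH:1][cH:2]1`, an isobutyl group sits on C8 of the reactant, C8 also bears one hydrogen, and its neighbour C6 is a methylene carbon with two hydrogens and no substituent. The step drawn here, read from left to right, is a retro-Diels-Alder loss of an alkene from a bicyclooctadiene to an arene. The reactant is a bicyclic hydrocarbon with bridgehead carbons C4 and C7, each bearing one hydrogen. Three two-carbon bridges join these bridgeheads: the saturated bridge of C6 and C8, and two unsaturated bridges, C5-C10 and C1-C2, each a carbon-carbon double bond as drawn. C4 is bonded to C5, C2 and C6; C7 is bonded to C10, C1 and C8. Each pair of bridges makes a six-membered ring, so the skeleton holds three such rings. The isobutyl group is the sole substituent on the skeleton, attached to C8 through its methylene carbon, and C8 is bonded directly to the bridgehead C7. The molecule is neutral, contains carbon and hydrogen alone, and has stereocentres at C4, C7 and C8.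

Two bonds break in the step, C4-C6 and C7-C8, and both are single bonds from a bridgehead into the saturated bridge. Each bridgehead thereby gives up one of its three skeleton bonds to carbon. C8-C6 rises to a double bond. C4-C5, C4-C2, C10-C7 and C7-C1 gain double-bond character. C5-C10 and C1-C2, double as drawn in the reactant, end as bonds of the new ring. No hydrogen changes its carbon, and every change lies within the eight skeleton carbons. The one reactant molecule gives two molecules. The new ring is benzene, spanning C4, C5, C10, C7, C1 and C2, each of which now bears one hydrogen and no substituent. The other molecule is a terminal alkene: C8 now bears the isobutyl group and one hydrogen, and C6 bears two hydrogens.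

Both barriers count from the reactant at its lowest located minimum, at B3LYP-D3(BJ)/def2-SVP, with geometries and harmonic frequencies of that level, as an ideal gas at 298.15 K and 1 atm; in this class one molecule passes through the saddle point. From electronic to Gibbs free energy a barrier adds three changes: zero-point energy, thermal enthalpy, and entropy times minus the temperature. This reaction's barrier: 28.3 kcal/mol in electronic energy, 25.2 kcal/mol in free energy; the correction is -3.1 kcal/mol. The entropy term alone comes to -0.9 kcal/mol: a single molecule keeps its translation and nearly all its rotation on the way to the saddle point. Over 113 counted reactions of the class: a median of -3.0 kcal/mol, -3.4 kcal/mol to -2.7 kcal/mol for four in five; here it lies inside that range. For a further reaction of the class: its electronic barrier less 3.0 kcal/mol, margin 0.4 kcal/mol: enough in at least four of five counted reactions. 28.3 kcal/mol less 3.0 kcal/mol leaves 25.3 kcal/mol; computed: 25.2 kcal/mol; the gap, 0.1 kcal/mol, lies inside the margin.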